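Take the bonds that have to be made and broken in this step, `COC(=O)[C:2]1=[C:3](C(OC)OC)[CH2:6][N:8]=[N:9][CH2:1]1>>COC(=O)[C:2]([C:3](C(OC)OC)=[CH2:6])=[CH2:1].[N:8]#[N:9]`, and start with the two that break, C6-N8 and C1-N9.

The step drawn here, read from left to right, is a retro-Diels-Alder loss of dinitrogen from a 3,6-dihydropyridazine to a diene.

What do you have on the left? You have one molecule, a six-membered ring of four carbons and two nitrogens. Read it by its labels: C1 is bonded to N9, N9 is doubly bonded to N8, N8 is bonded to C6, C6 is bonded to C3, C3 is doubly bonded to C2, and C2 is bonded to C1. What sits on those ring carbons? C1 and C6 are methylene carbons, each with two hydrogens. C2 bears a methyl ester group, attached through its carbonyl carbon. C3 bears a dimethoxymethyl group, a carbon with one hydrogen and two methoxy groups.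

And on the right? You have two molecules. One is dinitrogen, made up of N8 and N9 alone. The other is an open chain of four carbons in the order C1, C2, C3, C6, with C1 and C6 as its methylene ends, the ester group on C2 and the dimethoxymethyl group on C3.

Does any new pair of atoms become bonded? No: every bond on the right joins two atoms that are already joined on the left. What you get instead is a new bond order at four places. C2-C1 rises to a double bond, and C6-C3 rises to a double bond. C3-C2 drops to a single bond. N8-N9 rises to a triple bond.

By reaction energy is meant the difference between the separate, relaxed molecules of the two sides; the geometries come from B3LYP-D3(BJ)/def2-SVP and stay the same at both levels; the comparison is of electronic energies in the gas phase.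

The reaction energy of this step is -27.0 kcal/mol at B3LYP-D3(BJ)/def2-SVP, -33.1 kcal/mol at B3LYP-D3(BJ)/def2-TZVP, a shift of -6.1 kcal/mol.

In this class, with 345 steps counted, the shift has a median of -6.1 kcal/mol, eight of ten from -6.6 kcal/mol to -5.5 kcal/mol; among those counted, this step lies inside that span.

With a further step of this class in hand, take 6.1 kcal/mol off its reaction energy at B3LYP-D3(BJ)/def2-SVP to estimate the one at B3LYP-D3(BJ)/def2-TZVP, allowing 0.6 kcal/mol, that span's farthest reach from its median; what the margin covers is the shift's spread among the counted steps, not the error of either level.

Worked on this step, -27.0 kcal/mol less 6.1 kcal/mol makes -33.1 kcal/mol: the value at B3LYP-D3(BJ)/def2-TZVP, to the tenth.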